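`O=c1o[cH:2][cH:5][cH:6][cH:3]1.CN(C)C(=O)[CH:7]=[CH2:1]>>CN(C)C(=O)[C@H:7]1[C@@H:3]2C(=O)O[C@@H:2]([CH:5]=[CH:6]2)[CH2:1]1`

`O=c1o[cH:2][cH:5][cH:6][cH:3]1.Cc1ccc([CH:7]=[CH2:1])cc1>>Cc1ccc([C@H:7]2[C@@H:3]3C(=O)O[C@@H:2]([CH:5]=[CH:6]3)[CH2:1]2)cc1`

The two reactions shown share their class: either one, taken from left to right as drawn, is a Diels-Alder reaction of a 2-pyrone with an alkene.

Same in both the dimethylcarbamoyl member and the 4-methylphenyl member: the left-hand side holds the pyrone `O=c1[cH:3][cH:6][cH:5][cH:2]o1` and one alkene, and the right-hand side holds one bicyclic molecule. The pyrone is a six-membered ring of five carbons and one oxygen, with a carbonyl group on one of the carbons. Reading round the ring: C2 is bonded to the ring oxygen, C3 to the carbonyl carbon, and C5 and C6 stand between them. The alkene has its double bond between C7 and C1, and C1 is a methylene end.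

The right-hand side has two bonds that the left-hand side lacks: C3-C7 forms and C2-C1 forms. No bond between two atoms is lost outright. C7-C1 drops to a single bond, C3-C6 and C5-C2 each drop to a single bond, and C6-C5 rises to a double bond. The product contains a new six-membered carbocycle, and the carbonyl carbon and ring oxygen of the pyrone form a two-atom bridge across it.

The one group that changes sits on C7, on both sides of each reaction. In the dimethylcarbamoyl member it is the dimethylcarbamoyl group, attached through its carbonyl carbon. In the 4-methylphenyl member it is the 4-methylphenyl group, attached through a ring carbon, with the methyl group at the opposite ring position. On the left-hand side C7 is an alkene carbon; on the right-hand side it is a ring carbon bonded to C3 and C1, and the group stands next to both.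

Either member's reaction energy is a difference between the separate, relaxed molecules of the two sides: right-hand side less left-hand side; reactants and products keep the structures optimised at B3LYP-D3(BJ)/def2-SVP, at whichever level their energy is computed; lower means more negative or less positive, and a lower member is named only where the two differ by more than 1.0 kcal/mol; the reaction energies compared are electronic ones, for the gas phase. Taken at B3LYP-D3(BJ)/def2-SVP, the reaction energy is -27.5 kcal/mol in the dimethylcarbamoyl member's case and -23.3 kcal/mol in the 4-methylphenyl member's; the difference comes to 4.2 kcal/mol, and the lower value belongs to the dimethylcarbamoyl member. The dimethylcarbamoyl member has a reaction energy of -20.7 kcal/mol at B3LYP-D3(BJ)/def2-TZVP, the 4-methylphenyl member one of -17.3 kcal/mol; the difference comes to 3.4 kcal/mol, and the lower value belongs to the dimethylcarbamoyl member. The difference, the 4-methylphenyl member's reaction energy less the dimethylcarbamoyl member's, is itself a reaction energy: that of a formal exchange, the 4-methylphenyl member's reaction run forwards and the dimethylcarbamoyl member's run backwards. The step from B3LYP-D3(BJ)/def2-SVP to B3LYP-D3(BJ)/def2-TZVP changes the reaction energy of the dimethylcarbamoyl member by +6.8 kcal/mol and that of the 4-methylphenyl member by +6.0 kcal/mol; the difference was +4.2 kcal/mol and becomes +3.4 kcal/mol: a change of 0.8 kcal/mol. For 178 pairs from 125 reactions of the class, this change of level shifts a reaction energy by 6.5 kcal/mol and the difference within a pair by 0.4 kcal/mol, median sizes; in eight pairs out of ten the difference changes by at most 0.8 kcal/mol; ranking is possible at B3LYP-D3(BJ)/def2-SVP for 124 pairs: at B3LYP-D3(BJ)/def2-TZVP the ranking comes out the same in 114, opposite in none, too close to call in 10; this pair was itself counted. Given a further pair from this class, the difference at B3LYP-D3(BJ)/def2-SVP is kept as the estimate at B3LYP-D3(BJ)/def2-TZVP, with 0.8 kcal/mol either way covering eight cases out of ten; the lower member stays the lower in 114 of 124 pairs that can be ranked; single reaction energies are shifted at least twice as much, 6.5 kcal/mol against 0.4 kcal/mol in the median; the accuracy of either level is not what these counts test. This pair: a change of 0.8 kcal/mol in the difference, within the 0.8 kcal/mol that covers eight pairs in ten; at B3LYP-D3(BJ)/def2-SVP as at B3LYP-D3(BJ)/def2-TZVP, the lower reaction energy belongs to the dimethylcarbamoyl member.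

How often such an estimate holds was counted on some computed cases of the class; for further cases it may hold less often.

On the same geometries the more reliable ωB97M-V/def2-TZVP gives reaction energies of -32.0 kcal/mol for the dimethylcarbamoyl member and -29.1 kcal/mol for the 4-methylphenyl member.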